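`N1(C)C(CC(CC1=O)C[C@H:3]([C@@H:8]1[CH2:2][C@H:4]([CH2:7][CH2:5][C@@H:6]1[OH:9])[CH3:1])O)=O`

The part that moves is the carbon ring C4-C7-C5-C6-C8-C2, seen here inside the whole molecule: `N1(C)C(CC(CC1=O)C[C@H:3]([C@@H:8]1[CH2:2][C@H:4]([CH2:7][CH2:5][C@@H:6]1[OH:9])[CH3:1])O)=O`. No bond forms or breaks: this is a cyclohexane ring passing out of its chair. The ring carries its groups at C4, C6 and C8. C4 holds the methyl C1, C6 holds the hydroxyl O9, and C8 holds C3, which bears its own hydroxyl and reaches through a methylene to a second ring, an imide with carbonyls on either side of a methylated nitrogen. C2, C7 and C5 are bare methylenes. The imide ring lies outside the moving set of atoms, at the end of the arm on C8. Both energies and geometries were obtained with a neural network potential, OrbMol v2. The drawing leaves several things open. Which way does each of the groups on C4, C6 and C8 point in the starting chair? Does the path begin from the lower chair? What shape does the ring reach at the far minimum? How much does the pucker change along the way, and how much energy does the motion cost? The potential was built to copy ωB97M-V/def2-TZVPD. The chair is the one in which C1 on C4 is equatorial, O9 on C6 is equatorial and C3 on C8 is axial. The path starts from this chair, which need not be the lower one. The two minima are a chair and a twist-boat. The ring's puckering amplitude goes from 0.58 Å in the chair to 0.61 Å at the top and to 0.78 Å in the twist-boat. The zero is the first minimum, with gas-phase electronic energy. Leaving the chair, the ring meets a barrier of 10.0 kcal/mol. A single starting conformer underlies the barrier. The same profile gives 3.6 kcal/mol for the reverse step. Counted from the start, the final form is 6.4 kcal/mol higher. This is the first leg of a ring inversion; the way on to the other chair was not computed.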